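What happens to the bonds in the step `N#[C:6][NH:4]N[CH:3]=[O:5]>>N#[C:6][O:5][CH:3]1N[NH:4]1`, and how high is its barrier? Read off the structures, the reactant `N#[C:6][NH:4]N[CH:3]=[O:5]` is a chain of two nitrogen atoms with a group on each end. N4 carries one hydrogen and the cyano group, attached through C6. The neighbouring nitrogen, which has no label, carries one hydrogen and the formyl group, whose carbon C3 carries one hydrogen and a double bond to O5. N4 and C3 are both bonded to that unlabelled nitrogen, and the cyano carbon C6 stands on N4, at the opposite end of the chain from O5. A class means here the same pattern of bonds that form, break or change their order, between the same elements; its members are steps of two public data sets, computed anew. Two bonds form, one breaks and one changes its order, all among the atoms N4, C3, O5 and C6. The new bond N4-C3 joins N4 to the formyl carbon across the unlabelled nitrogen. C6-O5 forms, and this places the cyano group on the oxygen. N4-C6 breaks, which takes the cyano group off N4. C3-O5 drops to a single bond. At the saddle point the reacting atoms form a ring of four atoms. The cyano group keeps its triple bond between C6 and its nitrogen, and the bond between the two nitrogen atoms stays in place as drawn. No hydrogen changes its atom: N4, the unlabelled nitrogen and C3 each keep theirs. The product `N#[C:6][O:5][CH:3]1N[NH:4]1` holds a new three-membered ring of C3, N4 and the unlabelled nitrogen; C3 now bears O5 by a single bond, and O5 bears the cyano group. The geometries come from B3LYP-D3(BJ)/def2-SVP; the barriers, electronic energies in the gas phase, count from the minimum at the reactant end of the path. At M06-2X/def2-TZVP this step's barrier is 81.5 kcal/mol, at ωB97M-V/def2-TZVP 81.8 kcal/mol: a move by +0.3 kcal/mol. Over 96 steps of the class, computed alike, that change has a median of -0.6 kcal/mol; its middle eight tenths run from -2.4 kcal/mol to +0.5 kcal/mol: this step lies inside that span. For a next step of this class computed alike: add the class's median to the barrier at M06-2X/def2-TZVP and allow for 1.8 kcal/mol: in eight of ten or more of these steps the sum lay that near the barrier at ωB97M-V/def2-TZVP. On this step itself 81.5 kcal/mol with the median added gives 80.9 kcal/mol, 0.9 kcal/mol from the 81.8 kcal/mol at ωB97M-V/def2-TZVP: within that allowance; taken as it is, the barrier at M06-2X/def2-TZVP misses that at ωB97M-V/def2-TZVP by 0.3 kcal/mol; this step is itself among the 96 steps counted.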